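Which bonds change at the reacting atoms of this step, and how high is its barrier? As drawn in `O=c1o[cH:1][cH:9][cH:8][cH:5]1.COB(OC)[CH:2]=[CH2:6]>>COB(OC)[C@H:2]1[C@@H:5]2C(=O)O[C@@H:1]([CH:9]=[CH:8]2)[CH2:6]1`, C1 sits next to the ring oxygen, C5 sits next to the ring carbonyl carbon, C2 carries the dimethoxyboryl group, and C6 is a methylene end. As drawn, from left to right, this step is a Diels-Alder reaction of a 2-pyrone with an alkene. The pyrone is a six-membered ring of the carbonyl carbon, the ring oxygen, and C1, C9, C8 and C5 in turn. Its drawn double bonds are C5-C8 and C9-C1, joined through C8-C9, and the alkene partner supplies the double bond C2-C6. Two bonds form: C5-C2 and C1-C6. C5-C8, C9-C1 and C2-C6 each drop to a single bond, and C8-C9 rises to a double bond. The product has a new six-membered carbocycle of C1, C6, C2, C5, C8 and C9, bridged between C1 and C5 by the ring oxygen and the carbonyl carbon. C5 now bears C2 beside the carbonyl carbon, C1 bears C6 beside the ring oxygen, C2 is a saturated ring carbon with the boryl group, and C6 is a ring methylene.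
B3LYP-D3(BJ)/def2-SVP, gas phase, for energies, geometries and harmonic frequencies alike; in this class two molecules meet at the saddle point, and both barriers count from the separated molecules. The zero-point energy is the vibrational energy left at absolute zero; the saddle point's share less the starting point's is added to the electronic barrier. This step's barrier goes from 10.0 kcal/mol in electronic energy to 11.7 kcal/mol with zero-point energy: by +1.7 kcal/mol. The class is counted over 180 steps: their median correction is +1.5 kcal/mol, and four in five of them fall between +1.3 kcal/mol and +1.7 kcal/mol; the step told here lies at the upper end of that range. With 1.5 kcal/mol added, the electronic barrier met the barrier with zero-point energy within 0.2 kcal/mol in at least four of five counted steps; the same serves for a further step of the class. For this step the sum is 11.5 kcal/mol, the computed barrier 11.7 kcal/mol: a gap of 0.2 kcal/mol, inside the margin.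

How often such an estimate holds was counted on some computed cases of the class; for further cases it may hold less often.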